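The step is drawn as `C=C/[CH:7]=[N+:8](/C)[O-:3].c1cncc(C[C:2]#[CH:4])c1>>C=C[C@@H:7]1[N:8](C)[O:3][CH:4]=[C:2]1Cc1cccnc1`. On the left, C7 of the nitrone carries a vinyl group and a hydrogen and is doubly bonded to N8, which also bears a methyl group and O3. N8 carries the positive formal charge, O3 the negative one. In the alkyne, the terminal carbon C4 carries a hydrogen, whereas C2 carries a methylene group that links it to a pyridine ring. As drawn, from left to right, this step is a 1,3-dipolar cycloaddition of a nitrone to an alkyne.

Reading the two sides against each other, C7-C2 forms and O3-C4 forms, so a five-membered ring closes through C7, N8, O3, C4 and C2. C7-N8 drops to a single bond. C2-C4, a triple bond on the left, stands as a double bond in the ring of `C=C[C@H:7]1[C:2](Cc2cccnc2)=[CH:4][O:3][N:8]1C`. The vinyl group remains on C7, the methyl group on N8 and the methylene link on C2.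

The drawing leaves two questions open. How high is the barrier of this step? And how far does that number differ from level to level on the same structures?

The saddle point and the minima on both sides were optimised at B3LYP-D3(BJ)/def2-SVP in gas phase, and at the saddle point the reacting atoms form a ring of five atoms. Every other level discussed here is a single point on those structures. As for the energies, what follows is electronic energy at B3LYP-D3(BJ)/def2-SVP in the gas phase, with each barrier counted from the separated molecules, wherever nothing else is named.

In the calculation, the step has a barrier of 9.3 kcal/mol at B3LYP-D3(BJ)/def2-SVP in the gas phase, in electronic energy, above the separated molecules. The step as a whole comes with a -44.3 kcal/mol reaction energy at B3LYP-D3(BJ)/def2-SVP in the gas phase, in electronic energy, between the separate, relaxed molecules of the two sides.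

The basis set is the first thing to vary. A single point with the other basis set gives a barrier of 8.1 kcal/mol at B3LYP-D3(BJ)/6-31G(d)//B3LYP-D3(BJ)/def2-SVP in the gas phase, in electronic energy, above the separated molecules. That same single point yields a -46.2 kcal/mol reaction energy at B3LYP-D3(BJ)/6-31G(d)//B3LYP-D3(BJ)/def2-SVP in the gas phase, in electronic energy, between the separate, relaxed molecules of the two sides. With B3LYP-D3(BJ)/def2-SVP as the reference, B3LYP-D3(BJ)/6-31G(d)//B3LYP-D3(BJ)/def2-SVP gives a barrier, counted from the separated molecules, that is 1.2 kcal/mol lower, in electronic energy in the gas phase.

The remaining level has the basis set of the optimisation and another functional. This single point gives a barrier of 7.7 kcal/mol at PBE0-D3(BJ)/def2-SVP//B3LYP-D3(BJ)/def2-SVP in the gas phase, in electronic energy, above the separated molecules. For the step as a whole it yields a -51.5 kcal/mol reaction energy at PBE0-D3(BJ)/def2-SVP//B3LYP-D3(BJ)/def2-SVP in the gas phase, in electronic energy, between the separate, relaxed molecules of the two sides. With B3LYP-D3(BJ)/def2-SVP as the reference, PBE0-D3(BJ)/def2-SVP//B3LYP-D3(BJ)/def2-SVP gives a barrier, counted from the separated molecules, that is 1.6 kcal/mol lower, in electronic energy in the gas phase.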